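Take `C[C:2](C[C:5](=O)[N:1](C)C)=[O:3]>>C[C:2]1([N:1](C)C)C[C:5](=O)[O:3]1`: the bonds to be made are N1-C2 and C5-O3, and the bond to be broken is N1-C5. A class means here the same pattern of bonds that form, break or change their order, between the same elements; its members are steps of two public data sets, computed anew.

What is the molecule on the left? It is the dimethylamide of acetoacetic acid. Read along its chain of four carbons: a methyl group, then C2, a ketone carbon double-bonded to O3, then a methylene carbon, then C5, the amide carbonyl carbon. C5 bears its own carbonyl oxygen, which carries no label, and N1, and N1 carries two methyl groups. What else sits at the reacting atoms? C2 has its methyl group and the methylene carbon, C5 has that same methylene carbon, and N1 has no hydrogen. No atom carries a formal charge as drawn, on either side of the arrow.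

So where do the atoms go? N1 leaves C5, and N1-C2 forms, a new bond across the chain. O3 stays on C2, C5-O3 forms, and C2-O3 drops to a single bond. The methylene carbon and the carbonyl oxygen on C5 keep the bonds they have, and no hydrogen changes its place. At the saddle point, the reacting atoms N1, C2, O3 and C5 form a ring of four atoms.

What is new in the product? It holds a four-membered lactone ring of C2, O3, C5 and the methylene carbon, and C2 now bears the dimethylamino group beside its methyl group.

Counted from the minimum at the reactant end of the path: electronic energies, gas phase, geometries from B3LYP-D3(BJ)/def2-SVP throughout. At M06-2X/def2-TZVP this step's barrier is 64.2 kcal/mol, at ωB97M-V/def2-TZVP 61.8 kcal/mol: a move by -2.4 kcal/mol. For that change the class's median is -0.6 kcal/mol over 96 steps computed alike; eight of ten lie between -2.4 kcal/mol and +0.5 kcal/mol; this step lies at the lower edge of that span. For a next step of this class computed alike: add the class's median to the barrier at M06-2X/def2-TZVP and allow for 1.8 kcal/mol: in eight of ten or more of these steps the sum lay that near the barrier at ωB97M-V/def2-TZVP. On this step itself 64.2 kcal/mol with the median added gives 63.6 kcal/mol, 1.8 kcal/mol from the 61.8 kcal/mol at ωB97M-V/def2-TZVP: within that allowance; without the median added the miss is 2.4 kcal/mol; this step is one of the 96 steps counted.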